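Which bonds change when this open-chain acid closes a ring and gives water?

Start with the ring of atoms in which the bonds change: at the saddle point of `[H]/N=C(\C[CH:1](C)C)[C:6](=O)[OH:5]>>[H]/N=C1\C[C:1](C)(C)[C:6]1=O.[OH2:5]`, the reacting atoms C1, H1, O5 and C6 form a ring of four atoms. In this step, as in every member of its class, a carbon-carbon bond forms, a hydrogen-oxygen bond forms, a carbon-hydrogen bond breaks and a carbon-oxygen bond breaks; the members are steps that start from one molecule, all from two public data sets and recomputed here. The sorting looks at the changing bonds and at which of them share an atom, at nothing beyond in the molecule; the members hold up to 10 non-hydrogen atoms.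

Take the reactant, `[H]/N=C(\C[CH:1](C)C)[C:6](=O)[OH:5]`, from its acid end. C6 is the carboxyl carbon: it carries a double bond to an oxygen and a single bond to O5, and O5 bears a hydrogen of its own. The third neighbour of C6 is a carbon that holds a double bond to a nitrogen, and that nitrogen bears one hydrogen. From this carbon a methylene group leads on to C1. C1 is a tertiary carbon: it carries two methyl groups and H1.

H1 changes partner: C1-H1 breaks and O5-H1 forms. On the carbon side, C6-O5 breaks and C1-C6 forms. O5, now holding the former H1 beside its own hydrogen, departs as water, `O`. New in `[H]/N=C1\C[C:1](C)(C)[C:6]1=O` is a ring of four carbons, closed by C1-C6. In it C1 bears its two methyl groups and no hydrogen, and C6 bears its double-bonded oxygen and no oxygen on a single bond.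

B3LYP-D3(BJ)/def2-SVP for energies, geometries and harmonic frequencies alike, an ideal gas at 298.15 K and 1 atm; in this class one molecule passes through the saddle point, and barriers count from the minimum at the reactant end of the path. Zero-point energy, thermal enthalpy and entropy all change on the way up; the first two changes, and minus the temperature times the third, make the electronic barrier a free energy of activation. This step's barrier goes from 87.8 kcal/mol in electronic energy to 83.2 kcal/mol in free energy: by -4.6 kcal/mol. -4.8 kcal/mol is the median correction over 34 of the class's steps, and -6.7 kcal/mol to -3.3 kcal/mol holds four in five of them; the step told here lies inside that range. With only the electronic barrier of a further step in hand: take off 4.8 kcal/mol, keep 1.9 kcal/mol as margin; at least four of five counted steps lay inside. Checked on this step itself: 83.0 kcal/mol from the rule, 83.2 kcal/mol from the calculation, a distance of 0.2 kcal/mol, inside the margin.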